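Question: what does the step `N#C[C:8]#[N+:6][O-:5].CO/[CH:4]=[CH:9]\C>>CO[C@@H:4]1[C:8](C#N)=[N:6][O:5][C@@H:9]1C` do to its atoms, and what becomes of its barrier when one set of geometries is taken through two kinds of calculation?

In `N#C[C:8]#[N+:6][O-:5]`, the cyano group sits on C8, and C8 is joined to N6 by a triple bond; N6 carries a formal positive charge, and O5, bound to N6 alone, carries a formal negative charge. In `C/[CH:9]=[CH:4]\OC`, C4 and C9 share a double bond: C4 bears a methoxy group and one hydrogen, C9 bears a methyl group and one hydrogen, and the methoxy and methyl groups are drawn cis across C4-C9.

The step drawn here, read from left to right, is a 1,3-dipolar cycloaddition of a nitrile oxide to an alkene.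

The nitrile oxide brings the three atoms C8, N6 and O5, and the alkene brings the two atoms C4 and C9. Two bonds form: C8-C4 joins the cyano-bearing carbon to the methoxy-bearing carbon, and O5-C9 joins the oxygen to the methyl-bearing carbon. C8-N6 drops to a double bond, and C4-C9 drops to a single bond. N6-O5 is drawn as a single bond on both sides. The cyano group is drawn unchanged.

The product is a neutral five-membered ring of C4, C8, N6, O5 and C9, with the formal charges gone. In it, C8 bears the cyano group, C4 the methoxy group and one hydrogen, C9 the methyl group and one hydrogen, and C4 and C9 are now stereocentres.

Both barriers are electronic energies in the gas phase, counted from the separated molecules, on geometries from B3LYP-D3(BJ)/def2-SVP. The barrier of this step: 9.6 kcal/mol at B3LYP-D3(BJ)/def2-SVP; 14.1 kcal/mol at ωB97M-V/def2-TZVP; the move, +4.5 kcal/mol. That move has a median of +4.9 kcal/mol in its class (1,453 steps computed alike) and runs from +3.8 kcal/mol to +5.7 kcal/mol in eight of ten: this step lies inside that span. The barrier at B3LYP-D3(BJ)/def2-SVP with the class's median added came within 1.1 kcal/mol of the barrier at ωB97M-V/def2-TZVP in eight of ten or more of these steps: allow for as much on a next step of the class. This step's own sum, 14.5 kcal/mol, misses its barrier at ωB97M-V/def2-TZVP by 0.4 kcal/mol: within the allowance.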